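The forecaster could see the two drawn structures, the list of bonds that change, and the method that was to be used; it could see no geometry, no energy and no bond order. The starting material is `[H]/N=[C:1](\N)[NH:8]/[C:5](C)=[N:4]/C` and the product is `[H]/N=[C:1](\N)[N:4](C)/[C:5](C)=[N:8]/[H]`. Read off the drawings, C1 is the carbon that carries an imine nitrogen and an amino group, and in the starting material it hangs on N8. N8 is tied to C5, C5 bears a methyl group, and C5 is joined to N4, the nitrogen with its own methyl group. In the product C1 hangs on N4. C1-N8 breaks and N4-C1 forms, while C5 stays between the two nitrogens. The reacting atoms C1, N8, C5 and N4 make up a ring of four atoms at the transition state.

The forecaster reasoned that such a ring would be an awkward arrangement. It reasoned that the moving carbon would have to keep two partial bonds to nitrogen while the unit around C5 twists to make room. It thought that the two nitrogens left on C1 could steady positive character on that carbon. It also thought that the two ring nitrogens should attack and leave readily, so the barrier should lie under that of the same shift in an all-carbon frame. The forecaster judged the two ends of the path to be the same kind of compound and close in energy, so the transition state should be central. Both partial bonds were expected to be stretched beyond an ordinary single bond between carbon and nitrogen, and the breaking one was expected to be the shorter of the two.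

Now to the optimised geometry. At the start of the path C1 is held by C1-N8 at 1.41 Å at the reactant end of the path. The new contact at the saddle point is N4-C1 at 1.75 Å at the transition state. On this forming bond, the forecast of 1.98 Å for N4-C1 was 0.23 Å too long. The old link appears there as C1-N8 at 1.72 Å. The forecast of 1.92 Å for C1-N8 was 0.20 Å too long.

How far have the two bonds come by then? A word on terms: by bond order is meant the Wiberg bond order in the IAO basis, by charge the IAO charge, at B3LYP-D3(BJ)/def2-SVP. In the calculation, N4-C1 has covered 53% of the way to its product bond order at the transition state, and C1-N8 has covered 43% of the way to its product bond order. Over the pair, the two forming and breaking bonds have made 48% of their change in bond order on average. As to where the saddle point lies on the path, the blind forecast that the transition state would be central holds: the saddle point is central.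

The height of the climb remains. For the energies, barriers are counted from the minimum at the reactant end of the path; unless something else is named they are given in electronic energy, in the gas phase, at ωB97M-V/def2-TZVP//B3LYP-D3(BJ)/def2-SVP. The migration of C1 costs a barrier in electronic energy above the minimum at the reactant end of the path at ωB97M-V/def2-TZVP//B3LYP-D3(BJ)/def2-SVP in the gas phase that comes to 57.2 kcal/mol. Set against that figure, the blind forecast of 35.0 kcal/mol for the barrier in electronic energy above the minimum at the reactant end of the path at ωB97M-V/def2-TZVP//B3LYP-D3(BJ)/def2-SVP in the gas phase was 22.2 kcal/mol too low.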